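Take the drawing as it stands and look at what sits on and next to the reacting atoms: `COC(=O)C[C:7](=[O:4])[CH2:6][SiH:8](C)C>>COC(=O)C[C:7]([O:4][SiH:8](C)C)=[CH2:6]`. The step drawn here, read from left to right, is a 1,3-shift of a silyl group from carbon to oxygen.

What is the reactant, then? Read along its chain from the left: a methyl ester, its carbonyl carbon joined to a methylene group, and that methylene group joined to C7. C7 is a ketone carbon. It carries the double bond to O4, and its other two neighbours are that methylene group and C6. C6 is a methylene carbon as well, with two hydrogens, and its remaining bond goes to silicon. Si8 carries one hydrogen and two methyl groups. So a single methylene group separates the ketone from the ester, and the silyl group stands on the carbon on the far side of the ketone.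

Which bonds change, and what does the product look like? Si8-C6 breaks and Si8-O4 forms, so the silyl group now stands on O4. C6-C7 rises to a double bond, which leaves C6 as a terminal methylene carbon bearing its two hydrogens. C7-O4 drops to a single bond, which leaves O4 joined to both C7 and Si8.

What stays untouched? The ester group, the methylene group beside C7, and the hydrogen and both methyl groups on silicon are the same on the two sides of the arrow.

Counted from the reactant at its lowest located minimum: electronic energies, gas phase, geometries from B3LYP-D3(BJ)/def2-SVP throughout. This step's barrier is 34.6 kcal/mol at B3LYP-D3(BJ)/def2-SVP and 30.8 kcal/mol at ωB97M-V/def2-TZVP: it moves by -3.8 kcal/mol. The 118 steps of its class computed alike show -3.5 kcal/mol in the median for that change, eight of ten between -4.1 kcal/mol and -2.7 kcal/mol: this step lies inside that span. In eight of ten or more of these steps the class's median, added to the barrier at B3LYP-D3(BJ)/def2-SVP, gave the barrier at ωB97M-V/def2-TZVP to within 0.8 kcal/mol: on a next step of the class computed alike allow for that much. For this step the sum is 31.1 kcal/mol and the barrier at ωB97M-V/def2-TZVP 30.8 kcal/mol: 0.3 kcal/mol apart, within the allowance; with nothing added the two barriers lie 3.8 kcal/mol apart; this step is one of the 118 steps counted.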